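Start with the groups on the reacting atoms as drawn in `[H]/[N:4]=[CH:3]\O.C=C(C)[CH2:1][OH:2]>>O[CH2:3][NH2:4].C=C(C)[CH:1]=[O:2]`: a hydroxyl group sits on C3, the carbon of a carbon-nitrogen double bond, and another hydroxyl group sits on C1, right next to an isopropenyl group. This step is classed by the bonds that change in it: a carbon-hydrogen bond forms, a hydrogen-nitrogen bond forms, a carbon-hydrogen bond breaks, a hydrogen-oxygen bond breaks, a carbon-oxygen single bond becomes a double bond and a carbon-nitrogen double bond becomes a single bond; the other members are steps that start from two molecules, taken from a public data set and computed anew, that share this pattern. The sorting looks at the changing bonds and at which of them share an atom, at nothing beyond in the molecules; the members hold up to 8 non-hydrogen atoms.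

What are the two molecules? The one holding C3 has a single carbon: C3 carries its hydroxyl group and one hydrogen and is double-bonded to N4, and N4 carries one hydrogen. The other is an alcohol with four carbons: C1 carries two hydrogens, one of them H1, and the hydroxyl oxygen O2 carries H2. Which bonds change at H1? C1-H1 breaks and C3-H1 forms. And at H2? H2-O2 breaks and N4-H2 forms. What about the heavy atoms? C1-O2 rises to a double bond, and C3-N4 drops to a single bond. At the saddle point the reacting atoms form a ring of six atoms, with both hydrogens in it. What is new in the products? C1 is now an aldehyde carbon with one hydrogen, C3 bears two hydrogens and its hydroxyl group, and N4 is the nitrogen of an amino group.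

Gas phase, electronic energies, barriers from the separated molecules; the geometries come from B3LYP-D3(BJ)/def2-SVP. From B3LYP/def2-SVP to B3LYP-D3(BJ)/def2-SVP this step's barrier goes from 27.5 kcal/mol to 21.4 kcal/mol: by -6.1 kcal/mol. Of its class 31 steps are computed alike: for them that move has a median of -4.7 kcal/mol, and eight of ten lie between -5.7 kcal/mol and -3.8 kcal/mol: this step lies under the lower end of that span. The rule to carry over to a next step of this class computed alike: barrier at B3LYP/def2-SVP plus the class's median gives the barrier at B3LYP-D3(BJ)/def2-SVP, within 1.0 kcal/mol for eight of ten or more of the steps counted. Left as it stands, this step's 27.5 kcal/mol at B3LYP/def2-SVP lies 6.1 kcal/mol from its barrier at B3LYP-D3(BJ)/def2-SVP; the class's median added gives a sum of 22.8 kcal/mol, 1.4 kcal/mol away: outside the allowance. The 31 steps counted include this step.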